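What barrier, what lengths of the forming bonds and what kind of transition state belong to the step `N#CC[N:6]=[N+:5]=[N-:7].COC(C[C:8]#[CH:1])OC>>COC(C[c:8]1[n:6](CC#N)[n:5][n:7][cH:1]1)OC`?

The forecaster judged at first sight that neither molecule was strongly activated. As drawn, from left to right, this step is a 1,3-dipolar cycloaddition of an azide to an alkyne. Partner A is `N#CC[N:6]=[N+:5]=[N-:7]`, which bears N5, N6 and N7, and partner B is `[CH:1]#[C:8]CC(OC)OC`, which bears C1 and C8.

The structures can be read directly. Partner A has a methylene between the cyano group and N6, with N5 as the central nitrogen and N7 as the terminal one. Partner B has a terminal triple bond: C1 carries the hydrogen, and C8 carries the methylene that leads to the carbon with two methoxy groups. Two bonds form, N6-C8 and N7-C1. The product is drawn with a five-membered ring of two carbons and three nitrogens.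

The forecaster reasoned that the cyano group would make N7 only modestly more electrophilic because it stood one bond removed from the reacting atom. It thought the saturated chain on partner B close to neutral and unable to polarize the triple bond. The forecaster argued that so unactivated a pair should add slowly. It reasoned that the entropy lost from the encounter complex would count toward the barrier. The forecaster expected the two forming bonds to be unequal at the transition state. N7-C1 should be the shorter of the two because C1 was the terminal carbon. N6-C8 should stay longer because of contact between the cyanomethyl group and the chain on C8. The forecaster pictured a central transition state with the ring partly closed and the alkyne partly bent.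

Now to the calculation, item by item. It locates a saddle point with a single imaginary frequency of 420i cm-1, and the path has a single stage.

How high is that saddle point? What follows is free energy (low modes after Grimme, 1 M) at ωB97M-V/def2-TZVP on geometries from B3LYP-D3(BJ)/def2-SVP in the gas phase, with each barrier counted from the complex of the two partners, wherever nothing else is named. On the geometries optimised at B3LYP-D3(BJ)/def2-SVP, the saddle point's and those of the minima on both sides, the barrier in free energy (low modes after Grimme, 1 M) above the complex of the two partners in the gas phase comes to 19.4 kcal/mol at B3LYP-D3(BJ)/def2-SVP, 24.5 kcal/mol at M06-2X/6-311+G(d,p), 26.2 kcal/mol at M06-2X/def2-TZVP, 19.2 kcal/mol at PBE0-D3(BJ)/def2-SVP and 23.8 kcal/mol at ωB97M-V/def2-TZVP. The blind forecast of 28.5 kcal/mol for the barrier in free energy (low modes after Grimme, 1 M) above the complex of the two partners at ωB97M-V/def2-TZVP//B3LYP-D3(BJ)/def2-SVP in the gas phase came out 4.7 kcal/mol too high. The full path ends with a reaction energy that comes to -63.9 kcal/mol in free energy (low modes after Grimme, 1 M) between the minima at the two ends of the path at ωB97M-V/def2-TZVP//B3LYP-D3(BJ)/def2-SVP in the gas phase.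

What do the two partners contribute to the climb? The frontier orbitals come next. The gap from the HOMO of partner B to the LUMO of partner A at B3LYP-D3(BJ)/def2-SVP, 5.7 eV, is smaller than the gap from the HOMO of partner A to the LUMO of partner B at B3LYP-D3(BJ)/def2-SVP, 9.0 eV. The energy split at the saddle point is the other part of the answer. The electronic distortion energy of partner A at B3LYP-D3(BJ)/def2-SVP in the gas phase, 19.1 kcal/mol, is larger than that of partner B, 7.6 kcal/mol. Against that stands an electronic interaction energy of -15.0 kcal/mol between the two distorted partners at the transition state at B3LYP-D3(BJ)/def2-SVP in the gas phase.

How long are the forming bonds at the saddle point? The optimised structure has an N6-C8 distance of 2.25 Å at the transition state. The forecast of 2.30 Å for N6-C8 came out 0.05 Å too long, which counts as a hit. The second forming bond comes with an N7-C1 distance of 2.15 Å. The forecast of 2.15 Å for N7-C1 came out exactly right, which counts as a hit. The ring of the product then has an N6-C8 distance of 1.37 Å at the product end of the path and an N7-C1 distance of 1.36 Å. The motion over the saddle point involves both bonds: of the stretching of the two forming bonds in the imaginary mode, N6-C8 makes up 37%, and of the stretching of the two forming bonds in the imaginary mode, N7-C1 makes up 63%.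

The last question is the look of the transition state. Bond orders are Wiberg bond orders in the IAO basis, at B3LYP-D3(BJ)/def2-SVP. The forming bonds stand at a bond order of 0.25 for N6-C8 at the transition state and a bond order of 0.31 for N7-C1. In the azide and in the triple bond the structure shows a bond order of 2.15 for N5-N7 and a bond order of 2.54 for C8-C1. N6-C8 has made 20% of its change in bond order, and N7-C1 has made 23% of its change in bond order. At the transition state, N7-C1 and N6-C8 are about equally far along. The two forming bonds have made 21% of their change in bond order on average at the transition state. The blind forecast that the transition state would be central does not hold: the transition state is early.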